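Start with the groups, as drawn in `[N-:5]=[N+:7]=[O:2].CC(C)OC[C:3]#[CH:1]>>CC(C)OC[c:3]1[o:2][n:7][n:5][cH:1]1`. C3, the inner alkyne carbon, carries a methylene group, and that methylene is joined through an ether oxygen to an isopropyl group. C1, the terminal alkyne carbon, carries one hydrogen. The other partner is a bare chain of three atoms, with O2 at one end, N5 at the other and N7 in the middle, and it has a formal positive charge on N7 and a formal negative charge on N5. The step drawn here, read from left to right, is a 1,3-dipolar cycloaddition of nitrous oxide to an alkyne. On the left stand two separate molecules, nitrous oxide as `[N-:5]=[N+:7]=[O:2]` and the ether `CC(C)OC[C:3]#[CH:1]`. On the right stands one molecule, `CC(C)OC[c:3]1[o:2][n:7][n:5][cH:1]1`, with a five-membered ring of C3, O2, N7, N5 and C1. Two bonds are new: O2-C3, from the oxygen end of the chain to the substituted alkyne carbon, and N5-C1, from the nitrogen end to the carbon with the hydrogen. O2-N7, double on the left, drops to a single bond. C3-C1, triple on the left, is a ring bond on the right. The two levels differ in how the energy is computed, not in the structures: the geometries are those of B3LYP-D3(BJ)/def2-SVP; a reaction energy is the difference between the separate, relaxed molecules of the two sides; all energies are electronic energies in the gas phase. The reaction energy of this step is -43.0 kcal/mol at B3LYP/def2-SVP, -47.0 kcal/mol at B3LYP-D3(BJ)/def2-SVP; the shift is -4.0 kcal/mol. In this class, with 119 steps counted, the same change of level shifts the reaction energy by -4.3 kcal/mol in the median, by -6.0 kcal/mol to -3.9 kcal/mol in eight of ten; this step is among those counted and lies inside that span. For a further step in this class, the reaction energy at B3LYP-D3(BJ)/def2-SVP is estimated as the one at B3LYP/def2-SVP less 4.3 kcal/mol, with a margin of 1.7 kcal/mol (how far that span reaches from its median); the margin tells how well the one level can stand in for the other in this class, not how accurate either is. Worked on this step, -43.0 kcal/mol less 4.3 kcal/mol makes -47.3 kcal/mol, where B3LYP-D3(BJ)/def2-SVP gives -47.0 kcal/mol, a gap of 0.3 kcal/mol, inside the margin; if the 4.3 kcal/mol is left out, the gap comes to 4.0 kcal/mol.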